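`CC(C)[N:7]=[N+:1]=[N-:6].CS(=O)(=O)[C:3]#[N:4]`

Two bonds have to be made in this case, N7-C3 and N6-N4, and none is drawn as broken: `CC(C)[N:7]=[N+:1]=[N-:6].CS(=O)(=O)[C:3]#[N:4]>>CC(C)[n:7]1[n:1][n:6][n:4][c:3]1S(C)(=O)=O`. In the azide `CC(C)[N:7]=[N+:1]=[N-:6]`, N7 carries the isopropyl group and is doubly bonded to N1, which is doubly bonded in turn to N6; the drawing puts a formal positive charge on N1 and a formal negative charge on N6. In the second reactant `CS(=O)(=O)[C:3]#[N:4]`, C3 carries the methylsulfonyl group and is triply bonded to N4. N7 bonds to C3 and N6 to N4, so the chain N7, N1, N6 and the pair C3, N4 join in a single ring. The drawn product `CC(C)n1nnnc1S(C)(=O)=O` has that ring with five members, four nitrogens and one carbon, and the formal charges are gone from it. The isopropyl group and the methylsulfonyl group stay on the ring. No atom leaves either reactant: every atom of the two appears in the drawn product.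

The step drawn here, read from left to right, is a 1,3-dipolar cycloaddition of an organic azide to a cyano group.

What the drawn structures leave open is the energy along the path between these two ends. The discussion here stays with one computed path and with the conventions that it carries. Unless something else is named, barriers are counted from the complex of the two partners and given in electronic energy, in the gas phase, at B3LYP-D3(BJ)/def2-SVP. Bond orders are Wiberg bond orders in the IAO basis. The path has a single stage. The reading below keeps to distances, bond orders and energies at named points of the path, and it claims nothing for the stretches between them.

The atoms to watch are N7 with C3 and N6 with N4. At 1% of the stretch of the path in which the bonds change, the electronic energy at B3LYP-D3(BJ)/def2-SVP in the gas phase is 5.5 kcal/mol above the complex of the two partners, with N7-C3 at 2.29 Å (bond order 0.12), N6-N4 at 2.78 Å (0.04).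

Where does the transition state lie? 40% of the stretch of the path in which the bonds change lies before the transition state. In the calculation, judged by how far the bond changes have come at the transition state, 26% on average (under 40% early, over 60% late), the transition state is early; the per cent of the stretch says where it lies on the way, which is another measure.

How high does it stand? The climb comes out as a barrier of 14.0 kcal/mol above the complex of the two partners, in electronic energy at B3LYP-D3(BJ)/def2-SVP in the gas phase. Beside it stands a barrier of 18.5 kcal/mol above the complex of the two partners, in electronic energy at ωB97M-V/def2-TZVP//B3LYP-D3(BJ)/def2-SVP in the gas phase.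

Then the same pairs of atoms, N7 with C3 and N6 with N4, are read again. At 51% of the stretch of the path in which the bonds change, the electronic energy at B3LYP-D3(BJ)/def2-SVP in the gas phase is 11.8 kcal/mol above the complex of the two partners, with N7-C3 at 1.69 Å (bond order 0.66), N6-N4 at 2.25 Å (0.39). The path goes on beyond the point at 51% of that stretch: the energy there is still 47.3 kcal/mol above the minimum at the product end of the path. For the whole path, the calculation finds a reaction energy that comes to -35.5 kcal/mol between the minima at the two ends of the path, in electronic energy at B3LYP-D3(BJ)/def2-SVP in the gas phase.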